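Question: for the ring closure between `C=[C:6]=[O:2]` and `C/[CH:5]=[CH:9]\N` that gives `C=C1O[C@@H](N)[C@H]1C`, how high is the barrier, how long are the two new bonds at the transition state, and where along the path does that transition state lie?

The forecaster could see the drawn structures, the list of bonds that change, the method and the medium. It could see no energy, no length and no charge from the calculation. What the drawings show is this. Partner A is `C/[CH:5]=[CH:9]\N`, which bears C5 and C9, and partner B is `C=[C:6]=[O:2]`, which bears O2 and C6. The amino group stands on C9 and a methyl group on C5. C6 is the middle carbon of the cumulated chain, joined to O2 on one side and to a methylene end on the other. Two bonds form: C5-C6 is a new bond, and C9-O2 is a new bond. The product is therefore a four-membered ring made of three carbons and one oxygen, and the methylene end stays outside it as a double bond on C6. The double bond C9-C5 drops to a single bond, and C6-O2 drops to a single bond.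

From these drawings the forecaster reasoned that the amino group pushes electron density onto C5. It reasoned that C6 would be the site open to attack. The attack of C5 on C6 was therefore expected to be the main event. The forecaster pictured positive charge gathering on C9 next to the nitrogen, and it pictured negative charge gathering on O2. The closure of C9-O2 was expected to be the collapse of that separated charge. On the lengths, the forecaster concluded that C5-C6 should be well developed at the transition state, while C9-O2 should still be long. On the barrier, the forecaster thought that a primary amino group is a weaker pusher than a dialkylated one, which would keep the barrier from being very small. The forecaster judged that the transition state should nevertheless be easy to reach. On the position, the forecaster argued that turning two pi bonds into two sigma bonds should release much energy, so it expected an early transition state.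

Now the calculation, beginning with geometry. The reacting atoms form a ring of four atoms at the saddle point. The optimised structure has C5-C6 measuring 1.61 Å at the transition state. For that carbon-carbon distance, the forecast of 2.00 Å for C5-C6 was 0.39 Å too long. At the end of the path the same contact appears as C5-C6 measuring 1.51 Å at the product end of the path. The other new contact is found as C9-O2 measuring 2.39 Å at the transition state. The forecast of 2.50 Å for C9-O2 was 0.11 Å too long, which counts as a hit. Once the ring is closed the structure shows C9-O2 measuring 1.48 Å at the product end of the path.

For the height of the barrier a convention is needed: barriers are counted from the separated molecules; unless something else is named they are given in electronic energy, in the gas phase, at M06-2X/def2-TZVP//B3LYP-D3(BJ)/def2-SVP. On the geometry's own method the climb comes out as a 17.9 kcal/mol barrier in electronic energy above the separated molecules at B3LYP-D3(BJ)/def2-SVP in the gas phase. It can be taken apart into what each molecule pays and what the pair gets back. Bending the enamine costs 20.2 kcal/mol of electronic energy to distort partner A into its transition-state shape at B3LYP-D3(BJ)/def2-SVP in the gas phase. Bending the ketene costs 38.7 kcal/mol of electronic energy to distort partner B into its transition-state shape at B3LYP-D3(BJ)/def2-SVP in the gas phase. Against these stands an electronic interaction energy of -41.1 kcal/mol between the two distorted partners at the transition state at B3LYP-D3(BJ)/def2-SVP in the gas phase. The refined single point yields a 19.4 kcal/mol barrier in electronic energy above the separated molecules at M06-2X/def2-TZVP//B3LYP-D3(BJ)/def2-SVP in the gas phase. In terms of height, the blind forecast of 12.0 kcal/mol for the barrier in electronic energy above the separated molecules at M06-2X/def2-TZVP//B3LYP-D3(BJ)/def2-SVP in the gas phase was 7.4 kcal/mol too low.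

There remains the question of where the saddle point lies. A word on definitions: charges are IAO charges and bond orders are Wiberg bond orders in the IAO basis, at B3LYP-D3(BJ)/def2-SVP. By that measure, C5-C6 has made 80% of its change in bond order at the transition state, and C9-O2 has made 15% of its change in bond order. Across both, the two forming bonds have made 47% of their change in bond order on average. As to position on the path, the blind forecast that the transition state would be early does not hold: the transition state is central.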